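`C=C/[CH:1]=[N+:6](/C)[O-:9].CC(=O)N(C)C[C:3]#[CH:2]`

Start with the ring of five atoms in which the bonds change: C1, N6, O9, C3 and C2. Keep those five labels in front of you and trace them through the reaction as drawn: `C=C/[CH:1]=[N+:6](/C)[O-:9].CC(=O)N(C)C[C:3]#[CH:2]>>C=C[C@@H:1]1[N:6](C)[O:9][C:3](CN(C)C(C)=O)=[CH:2]1`. The step drawn here, read from left to right, is a 1,3-dipolar cycloaddition of a nitrone to an alkyne.

Take the left side one partner at a time. In the nitrone, C1 carries a hydrogen and a vinyl group, and it is drawn double to N6. N6 carries a methyl group and the formal positive charge. It is also joined to O9, which carries the formal negative charge. In the alkyne, C2 is the terminal carbon with its hydrogen, and C3 is its partner in the triple bond. C3 carries a methylene group, and that group leads on to the amide nitrogen with its methyl and acetyl groups.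

Now go to the right side, and tell me what you see. Two bonds form, C1-C2 and O9-C3. C1-N6 drops to a single bond. C2-C3 is drawn triple on the left and double on the right. C1 now carries four different groups: its hydrogen, the vinyl group, N6 and C2. The vinyl group and the amide side chain both stand outside the ring.

That much you can read from the drawing alone. What it leaves open is the energy and the place of the transition state, and for those you need the calculation. Two conventions apply from here on: energies are given in electronic energy at B3LYP-D3(BJ)/def2-SVP in the gas phase and a barrier is counted from the complex of the two partners, unless something else is named, and the charges are IAO charges and the bond orders are of Wiberg's kind, in the IAO basis.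

Where does the transition state lie? The transition state is reached at 43% of the stretch of the path in which the bonds change. Watch C1 and C2, and O9 and C3, at that point: at 43% of the stretch of the path in which the bonds change, the electronic energy at B3LYP-D3(BJ)/def2-SVP in the gas phase is 18.5 kcal/mol above the complex of the two partners, with C1-C2 at 2.19 Å (bond order 0.34), O9-C3 at 2.06 Å (0.33).

How high is the barrier, then? The calculation gives a barrier that comes to 18.5 kcal/mol in electronic energy above the complex of the two partners at B3LYP-D3(BJ)/def2-SVP in the gas phase, and beside it stands a barrier that comes to 19.2 kcal/mol in electronic energy above the complex of the two partners at ωB97M-V/def2-TZVP//B3LYP-D3(BJ)/def2-SVP in the gas phase.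

How far have the two forming bonds come at the transition state? At the transition state the two forming bonds stand, on average, at 33% of their change in bond order; under 40% counts as early and over 60% as late, so it is early; the per cent of the stretch measures something else, the place on the way.

And what has become of C1-C2 and O9-C3 on the far side of the transition state? At 76% of the stretch of the path in which the bonds change, the electronic energy at B3LYP-D3(BJ)/def2-SVP in the gas phase is 1.5 kcal/mol below the complex of the two partners, with C1-C2 at 1.78 Å (bond order 0.80), O9-C3 at 1.71 Å (0.76). Note that at 76% of that stretch the path is not yet at its end: the energy there lies 33.4 kcal/mol above the minimum at the product end of the path. The calculation closes the step with a -34.9 kcal/mol reaction energy in electronic energy between the minima at the two ends of the path at B3LYP-D3(BJ)/def2-SVP in the gas phase.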